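What sits where, as drawn in `COCC[N+:9]([B-:8](F)(F)[CH2:7][CH:6]=[CH2:5])=[CH2:4]>>COCC[N:9]([B:8](F)F)[CH2:4][CH2:5][CH:6]=[CH2:7]`: boron B8 carries two fluorines, nitrogen N9 and the allyl chain through C7, while N9 also carries a methoxyethyl group and is double-bonded to the methylene end C4. The step drawn here, read from left to right, is a transfer of the allyl group from boron to the imine carbon within the adduct of an allylborane with an imine, over a ring of six, giving an aminoborane. The adduct is neutral overall, with a formal plus on N9 and a formal minus on B8. In its allyl chain, C7 is the methylene on boron, C6 is the middle CH, and C5 is the terminal methylene, double-bonded to C6. C5-C4 forms and C7-B8 breaks. C5-C6 drops to a single bond, C6-C7 rises to a double bond, and N9-C4 drops to a single bond. The ring of the reacting atoms at the saddle point is a boat. New in the aminoborane: C4 is a methylene bearing the chain through C5, the terminal methylene of the chain is C7, and neither B8 nor N9 bears a formal charge. Geometries from B3LYP-D3(BJ)/def2-SVP; on them electronic energies in the gas phase, barriers from the reactant at its lowest located minimum. Between B3LYP-D3(BJ)/def2-SVP and ωB97M-V/def2-TZVP this step's barrier moves by +4.6 kcal/mol: from 11.4 kcal/mol to 16.0 kcal/mol. The moves of 192 steps computed alike in its class have the median +3.8 kcal/mol; the middle eight tenths reach from +2.8 kcal/mol to +4.7 kcal/mol: this step lies inside that span. For a next step of this class computed alike, add the class's median to its barrier at B3LYP-D3(BJ)/def2-SVP and allow 1.0 kcal/mol either way for the barrier at ωB97M-V/def2-TZVP: in eight of ten cases or more a counted step stayed within the allowance. If nothing is added, this step's barrier at B3LYP-D3(BJ)/def2-SVP is 4.6 kcal/mol off the one at ωB97M-V/def2-TZVP; the sum with the median, 15.2 kcal/mol, is 0.8 kcal/mol off, within the allowance. This step is one of the 192 steps counted.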